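How far does the barrier of `FC(F)(F)c1ccc([N:1]=[N+:2]=[N-:4])cc1.FC(F)(F)OC[C:5]#[CH:8]>>FC(F)(F)OC[c:5]1[n:4][n:2][n:1](-c2ccc(C(F)(F)F)cc2)[cH:8]1` differ from one level of theory to the next?

Let us start with the bonds. Two have to form, N1-C8 and N4-C5, and nothing has to break outright. The triple bond C8-C5 ends up as a ring bond, and N2-N4 ends up as a ring bond too. N1 bears the aryl ring with its trifluoromethyl group, C5 bears the trifluoromethoxymethyl group, and C8 bears hydrogen. The product carries a new five-membered ring. The step drawn here, read from left to right, is a 1,3-dipolar cycloaddition of an azide to an alkyne.

Now to your question. The saddle point and the minima on both sides were optimised at B3LYP-D3(BJ)/def2-SVP, and every other level here is a single point on those geometries. The level is B3LYP-D3(BJ)/def2-SVP in the gas phase, the energies are given in electronic energy and a barrier is counted from the separated molecules, unless something else is named. What does each other level do to the barrier, and in which direction? How high is the barrier at each of them?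

The differences come first. We begin with the level whose name stands alone: with B3LYP-D3(BJ)/def2-SVP as the reference, PBE0-D3(BJ)/def2-TZVP//B3LYP-D3(BJ)/def2-SVP gives a barrier, counted from the separated molecules, that is 2.8 kcal/mol higher, in electronic energy in the gas phase. Three levels remain, and they share one name and differ in basis set. For the first of them, with B3LYP-D3(BJ)/def2-SVP as the reference, ωB97X-D/def2-SVP//B3LYP-D3(BJ)/def2-SVP gives a barrier, counted from the separated molecules, that is 4.2 kcal/mol higher, in electronic energy in the gas phase. For the second, with B3LYP-D3(BJ)/def2-SVP as the reference, ωB97X-D/6-311+G(d,p)//B3LYP-D3(BJ)/def2-SVP gives a barrier, counted from the separated molecules, that is 5.5 kcal/mol higher, in electronic energy in the gas phase. For the third, with B3LYP-D3(BJ)/def2-SVP as the reference, ωB97X-D/def2-TZVP//B3LYP-D3(BJ)/def2-SVP gives a barrier, counted from the separated molecules, that is 7.8 kcal/mol higher, in electronic energy in the gas phase.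

Now the heights themselves, in the same order of levels. For the reference, the calculation gives a barrier of 12.3 kcal/mol in electronic energy above the separated molecules at B3LYP-D3(BJ)/def2-SVP in the gas phase. The level whose name stands alone comes to a barrier of 15.1 kcal/mol in electronic energy above the separated molecules at PBE0-D3(BJ)/def2-TZVP//B3LYP-D3(BJ)/def2-SVP in the gas phase. The first of the three shows a barrier of 16.5 kcal/mol in electronic energy above the separated molecules at ωB97X-D/def2-SVP//B3LYP-D3(BJ)/def2-SVP in the gas phase. The second shows a barrier of 17.8 kcal/mol in electronic energy above the separated molecules at ωB97X-D/6-311+G(d,p)//B3LYP-D3(BJ)/def2-SVP in the gas phase. The third shows a barrier of 20.1 kcal/mol in electronic energy above the separated molecules at ωB97X-D/def2-TZVP//B3LYP-D3(BJ)/def2-SVP in the gas phase.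

And how far apart do the two ends of the path lie at each level? The reference level has a reaction energy that comes to -73.6 kcal/mol in electronic energy between the separate, relaxed molecules of the two sides at B3LYP-D3(BJ)/def2-SVP in the gas phase. The level whose name stands alone has a reaction energy that comes to -76.4 kcal/mol in electronic energy between the separate, relaxed molecules of the two sides at PBE0-D3(BJ)/def2-TZVP//B3LYP-D3(BJ)/def2-SVP in the gas phase. The first of the three has a reaction energy that comes to -80.1 kcal/mol in electronic energy between the separate, relaxed molecules of the two sides at ωB97X-D/def2-SVP//B3LYP-D3(BJ)/def2-SVP in the gas phase. The second has a reaction energy that comes to -74.8 kcal/mol in electronic energy between the separate, relaxed molecules of the two sides at ωB97X-D/6-311+G(d,p)//B3LYP-D3(BJ)/def2-SVP in the gas phase. The third has a reaction energy that comes to -72.6 kcal/mol in electronic energy between the separate, relaxed molecules of the two sides at ωB97X-D/def2-TZVP//B3LYP-D3(BJ)/def2-SVP in the gas phase.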